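If I take the barrier of this step to other levels of theory, how much does the number differ from level to level?

Let us go slowly and begin with the drawing itself: `c1cncc([SiH2:6][CH2:2][C:9]#[N:8])c1>>c1cncc([SiH2:6][N:8]=[C:9]=[CH2:2])c1`. On the left, Si6 carries a pyridine ring, two hydrogens and the methylene carbon C2. That carbon is joined to C9, the carbon of the cyano group, and C9 is triple-bonded to N8. On the right, the pyridine ring and the two hydrogens are still on Si6, but its other neighbour is now N8. The chain from N8 through C9 to C2 has two double bonds and finishes in a methylene end.

So one bond breaks and one forms: Si6-C2 breaks, and Si6-N8 forms. C2-C9 rises to a double bond. C9-N8 is drawn triple on the left and double on the right.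

As drawn, from left to right, this step is a 1,3 shift of silicon from carbon to nitrogen in alpha-silyl nitriles.

Now to your question. The saddle point and the minima on both sides were optimised at B3LYP-D3(BJ)/def2-SVP. Every other level here is a single point: it takes those structures as they stand and works out a new energy on them, with no further optimisation. A barrier is always a barrier at some level, so keep the name beside each number. What does each of the other levels give for the barrier? And how far does each result lie from the value at the geometry's own level?

What follows is electronic energy at B3LYP-D3(BJ)/def2-SVP in the gas phase, with each barrier counted from the reactant at its lowest located minimum, wherever nothing else is named. Our starting value is a barrier that comes to 54.8 kcal/mol above the reactant at its lowest located minimum, in electronic energy at B3LYP-D3(BJ)/def2-SVP in the gas phase. Take the basis set next, and the single point with the other basis set brings a barrier that comes to 52.2 kcal/mol above the reactant at its lowest located minimum, in electronic energy at B3LYP-D3(BJ)/def2-TZVP//B3LYP-D3(BJ)/def2-SVP in the gas phase. Then go back to the original basis set and change to a second functional, which brings a barrier that comes to 53.4 kcal/mol above the reactant at its lowest located minimum, in electronic energy at PBE0-D3(BJ)/def2-SVP//B3LYP-D3(BJ)/def2-SVP in the gas phase. A third functional on that basis set yields a barrier that comes to 57.3 kcal/mol above the reactant at its lowest located minimum, in electronic energy at ωB97X-D/def2-SVP//B3LYP-D3(BJ)/def2-SVP in the gas phase.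

The two ends of the step can be treated in the same way, taking the levels in the same order. The starting value here is a 9.0 kcal/mol reaction energy between the reactant and the product, each at its lowest located minimum, in electronic energy at B3LYP-D3(BJ)/def2-SVP in the gas phase. The other basis set brings a 7.6 kcal/mol reaction energy between the reactant and the product, each at its lowest located minimum, in electronic energy at B3LYP-D3(BJ)/def2-TZVP//B3LYP-D3(BJ)/def2-SVP in the gas phase. The second functional brings a 9.8 kcal/mol reaction energy between the reactant and the product, each at its lowest located minimum, in electronic energy at PBE0-D3(BJ)/def2-SVP//B3LYP-D3(BJ)/def2-SVP in the gas phase. The third one yields an 11.5 kcal/mol reaction energy between the reactant and the product, each at its lowest located minimum, in electronic energy at ωB97X-D/def2-SVP//B3LYP-D3(BJ)/def2-SVP in the gas phase.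

Back to the saddle point, then, and to the distance of each barrier from our starting value. For the change of basis set, from B3LYP-D3(BJ)/def2-SVP to B3LYP-D3(BJ)/def2-TZVP//B3LYP-D3(BJ)/def2-SVP the barrier, counted from the reactant at its lowest located minimum, falls by 2.6 kcal/mol; both barriers are in electronic energy in the gas phase. For the second functional, from B3LYP-D3(BJ)/def2-SVP to PBE0-D3(BJ)/def2-SVP//B3LYP-D3(BJ)/def2-SVP the barrier, counted from the reactant at its lowest located minimum, falls by 1.4 kcal/mol; both barriers are in electronic energy in the gas phase. And for the third, from B3LYP-D3(BJ)/def2-SVP to ωB97X-D/def2-SVP//B3LYP-D3(BJ)/def2-SVP the barrier, counted from the reactant at its lowest located minimum, rises by 2.5 kcal/mol; both barriers are in electronic energy in the gas phase.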